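Start with the groups on the ring of `CC[n:7]1[n:5][c:3](C(C)(C)C)[o:2][c:6]1=O`: an ethyl group on N7, a tert-butyl group on C3 and a carbonyl oxygen on C6, with O2 in the ring between C3 and C6. The reaction as drawn is `CC[n:7]1[n:5][c:3](C(C)(C)C)[o:2][c:6]1=O>>CC[N-:7][N+:5]#[C:3]C(C)(C)C.O=[C:6]=[O:2]`. As drawn, from left to right, this step is a loss of carbon dioxide from a 1,3,4-oxadiazol-2(3H)-one to a nitrile imine.

The ring has five atoms, and N5 carries no group and stands between N7 and C3. Two ring bonds break, C3-O2 and N7-C6, and the ring opens into two molecules. C6 and O2 end up in `O=[C:6]=[O:2]`, where C6-O2 rises to a double bond. The other product, `CC[N-:7][N+:5]#[C:3]C(C)(C)C`, is an open chain running from the ethyl group through N7, N5 and C3 to the tert-butyl group. C3-N5, drawn as a double bond in the ring, is a triple bond in this chain. N7 has two neighbours here, the ethyl carbon and N5. The chain bears two formal charges, negative on N7 and positive on N5, and the drawn ring bears none.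

The zero of every barrier is the reactant at its lowest located minimum; a solvent model enters by single points alone, on the geometries optimised in the gas phase; the level is B3LYP-D3(BJ)/def2-SVP throughout, and the kind of energy is electronic. This step's barrier is 53.2 kcal/mol in the gas phase and 50.6 kcal/mol in a conductor-like polarizable continuum model of toluene, and the shift is -2.6 kcal/mol. In the class as counted, 111 steps, this change of medium moves the barrier by -2.1 kcal/mol in the median; -2.8 kcal/mol to -1.4 kcal/mol covers eight of ten steps; this step, itself counted, lies within that span. With a further step of the class in view, the barrier in the gas phase less 2.1 kcal/mol serves as the estimate of the one in the conductor-like model of toluene, in most cases within 0.7 kcal/mol (so far does the span reach from its median); such a margin leaves the continuum model's own error aside. Carried out on this step, the rule gives 53.2 kcal/mol less 2.1 kcal/mol, that is 51.1 kcal/mol; the calculation in the conductor-like model of toluene gives 50.6 kcal/mol; the gap, 0.5 kcal/mol, lies inside the margin; the barrier in the gas phase, left as it is, lies 2.6 kcal/mol from the value computed in the conductor-like model of toluene.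

How often such an estimate holds was counted on some computed cases of the class; for further cases it may hold less often.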